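Look at the two molecules as drawn before you think of any energy. The dipole `Cl[C:2]#[N+:7][O-:8]` carries a chlorine on C2, which is joined to N7, and N7 bears the oxide oxygen O8. The alkene `CC/[CH:1]=[CH:6]/[N+](=O)[O-]` has an ethyl group on C1 and a nitro group on C6. What has to happen? C2-C1 forms and O8-C6 forms, and the product `CC[C@@H:1]1[C:2](Cl)=[N:7][O:8][C@H:6]1[N+](=O)[O-]` holds a ring of five atoms with the chlorine, the ethyl group and the nitro group still on their carbons.

How high would you put the climb from the structures alone? The forecaster reasoned that the nitro group would bring down the accepting orbital of the alkene. It reasoned that the chlorine should make the dipole readier to react as well, so a moderate climb was expected. For the reaction energy, the forecaster argued that two pi bonds would be traded for two sigma bonds. It thought that the lost conjugation of the nitro group with the alkene should cost only a small amount against that gain.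

Now you need a convention: energies are given in electronic energy at ωB97M-V/def2-TZVP//B3LYP-D3(BJ)/def2-SVP in the gas phase, unless something else is named, and a barrier is counted from the separated molecules. On that footing the saddle point shows a barrier in electronic energy above the separated molecules at ωB97M-V/def2-TZVP//B3LYP-D3(BJ)/def2-SVP in the gas phase that comes to 9.1 kcal/mol. About this height, the blind forecast of 12.0 kcal/mol for the barrier in electronic energy above the separated molecules at ωB97M-V/def2-TZVP//B3LYP-D3(BJ)/def2-SVP in the gas phase was 2.9 kcal/mol too high. The step ends with a -59.8 kcal/mol reaction energy in electronic energy between the separate, relaxed molecules of the two sides at ωB97M-V/def2-TZVP//B3LYP-D3(BJ)/def2-SVP in the gas phase. The blind forecast of -42.0 kcal/mol for the reaction energy in electronic energy between the separate, relaxed molecules of the two sides at ωB97M-V/def2-TZVP//B3LYP-D3(BJ)/def2-SVP in the gas phase was 17.8 kcal/mol too high.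

Is that single figure the barrier? It is one of several for the same saddle point. Take the kinds of energy in turn: going from electronic energy to electronic energy with zero-point energy at B3LYP-D3(BJ)/def2-SVP in the gas phase moves the barrier, counted from the separated molecules, by 0.9 kcal/mol, which counts as about the same. Next, going from electronic energy to enthalpy at B3LYP-D3(BJ)/def2-SVP in the gas phase moves the barrier, counted from the separated molecules, by 0.0 kcal/mol, which counts as about the same. With the free energy you meet a barrier in free energy (harmonic, 1 atm) above the separated molecules at ωB97M-V/def2-TZVP//B3LYP-D3(BJ)/def2-SVP in the gas phase that comes to 23.5 kcal/mol. Treat the low modes differently and you have a barrier in free energy (low modes after Grimme, 1 atm) above the separated molecules at ωB97M-V/def2-TZVP//B3LYP-D3(BJ)/def2-SVP in the gas phase that comes to 22.8 kcal/mol. What is the standard state for dissolved species? It is the agreed reference concentration of one mole per litre, used in place of the reference pressure of a gas. Quoted that way, the calculation yields a barrier in free energy (low modes after Grimme, 1 M) above the separated molecules at ωB97M-V/def2-TZVP//B3LYP-D3(BJ)/def2-SVP in the gas phase that comes to 20.9 kcal/mol.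

What remains is the level of theory on unchanged geometries: on the geometries optimised at B3LYP-D3(BJ)/def2-SVP, the saddle point's and those of the minima on both sides, the barrier in electronic energy above the separated molecules in the gas phase comes to 4.0 kcal/mol at B3LYP-D3(BJ)/def2-SVP, 6.7 kcal/mol at B3LYP-D3(BJ)/def2-TZVP, 8.0 kcal/mol at M06-2X/6-31G(d), 11.6 kcal/mol at ωB97X-D/def2-TZVP and 9.1 kcal/mol at ωB97M-V/def2-TZVP.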